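Read the groups off the drawing: `COC(=O)[c:7]1c(=O)o[cH:1][cH:6][cH:5]1.CNC(=O)[CH:3]=[CH2:8]>>CNC(=O)[C@H:3]1[C@:7]2(C(=O)OC)C(=O)O[C@@H:1]([CH:6]=[CH:5]2)[CH2:8]1`. As drawn, from left to right, this step is a Diels-Alder reaction of a 2-pyrone with an alkene.

The pyrone `COC(=O)[c:7]1[cH:5][cH:6][cH:1]oc1=O` is a six-membered ring. Its reacting carbon C7 carries no hydrogen. It holds the methyl ester group and sits directly beside the ring carbonyl carbon, so two carbonyl carbons are attached to this one atom. Its third neighbour is C5, a ring carbon with one hydrogen. C6 comes next along the ring, also with one hydrogen, and then C1, the other reacting carbon of the pyrone. C1 carries one hydrogen and is bonded to the ring oxygen, which links it to the same ring carbonyl. The four carbons C7, C5, C6 and C1 therefore run in a row, with the ester and the ring carbonyl at one end and the ring oxygen at the other.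

On the alkene `[CH2:8]=[CH:3]C(=O)NC`, C3 carries one hydrogen and the methylamide group, attached through its carbonyl carbon. C8 is a bare methylene end with two hydrogens and no other group.

Two bonds form: C7-C3 and C1-C8. No bond is drawn as breaking. In the same step, C3-C8 drops to a single bond, C7-C5 drops to a single bond and C6-C1 drops to a single bond, while C5-C6 rises to a double bond.

The new bonds join the ester-bearing carbon of the pyrone to the amide-bearing carbon of the alkene, and the oxygen-bearing carbon of the pyrone to the methylene end. In the product `CNC(=O)[C@@H:3]1[CH2:8][C@@H:1]2[CH:6]=[CH:5][C@@:7]1(C(=O)OC)C(=O)O2`, the ester and the amide therefore stand on neighbouring carbons, C7 and C3. C7 now has four carbon neighbours: C3, C5, the ester carbon and the ring carbonyl carbon. C1 holds the ring oxygen, C6, C8 and one hydrogen. Three bridges span C1 and C7: the ring oxygen with its carbonyl, the pair C5 and C6, and the pair C3 and C8. The drawn product is a bridged bicyclic lactone with stereocentres at C1, C3 and C7.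

At B3LYP-D3(BJ)/def2-SVP in the gas phase: electronic energies, counted from the complex of the two partners; a bond's progress is the share made of its change in Wiberg bond order between the path's two ends. The barrier comes to 19.4 kcal/mol, the reaction energy to -16.0 kcal/mol. The saddle point has C7-C3 at 2.42 Å (bond order 0.27) and C1-C8 at 2.00 Å (bond order 0.49). On the mean the two forming bonds have come 39% of their way at the saddle point; the 181 steps of its class computed alike show a median of 40%, eight of ten between 37% and 43%: this step lies inside that span. Cut in two at their median reaction energy, -14.4 kcal/mol, these steps stand so: the more downhill half has its saddle points at a median of 40%, the other half at 41%: within a point of each other: in this class the two halves do not part; this step is of the more downhill half. Its class beside two others computed alike, in the order of their median reaction energies; each gives that median and the median of how far the bonds have come at the saddle points: an intramolecular Diels-Alder reaction, 342 steps: -36.4 kcal/mol, 35%; this step's class, 181 steps: -14.4 kcal/mol, 40%; a retro-hetero-Diels-Alder loss of sulfur dioxide from a sultine to a diene, 276 steps: +7.3 kcal/mol, 55%. Eight of ten or more of the steps of this step's class keep within 3 points of its median; allow for as much on a next step of the class. For steps of this kind the more reliable ωB97M-V/def2-TZVP puts the reaction energy about 7 kcal/mol lower than B3LYP-D3(BJ)/def2-SVP does, which would make it about -23 kcal/mol for this step. At ωB97M-V/def2-TZVP the median reaction energy for this step's class would be about -21 kcal/mol in place of -14.4 kcal/mol.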